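Read from the drawn structures, `[O:7]=[C:4]=[CH:2][C:5](=[O:3])Cl` carries a ketene unit, C2, C4 and O7, directly beside an acid chloride group: C5 bears the chlorine and the carbonyl oxygen O3, and C2 links C5 to C4. The second molecule, `FC(F)(F)/[N:1]=[CH:9]/c1ccccc1`, is an imine in which N1 bears the trifluoromethyl group and C9 bears the phenyl ring and one hydrogen. In the product `[O:7]=[C:4]1[CH:2]=[C:5](Cl)[O:3][C@@H:9](c2ccccc2)[N:1]1C(F)(F)F` these atoms are joined in a six-membered ring. Two new bonds are drawn: O3-C9 forms and C4-N1 forms. Within the ketene partner C5-C2 rises to a double bond, while O3-C5 drops to a single bond and C2-C4 drops to a single bond. In the imine, C9-N1 drops to a single bond.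

How high does the saddle point of this ring closure lie, and from which starting point is that height counted? What does the same saddle point give when other levels are applied to the same geometries?

For what comes next, energies are given in electronic energy at ωB97M-V/def2-TZVP//B3LYP-D3(BJ)/def2-SVP in the gas phase, unless something else is named, and a barrier is counted from the separated molecules. With that convention the calculation finds a barrier of 5.8 kcal/mol in electronic energy above the separated molecules at ωB97M-V/def2-TZVP//B3LYP-D3(BJ)/def2-SVP in the gas phase.

The two molecules also form a complex ahead of the saddle point, and this complex is a second starting point for the count. Taken from there, the computed value is a barrier of 11.9 kcal/mol in electronic energy above the complex of the two partners at ωB97M-V/def2-TZVP//B3LYP-D3(BJ)/def2-SVP in the gas phase.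

The separation of the two zeros is also available at the level of the geometry itself: counted from the complex of the two partners the barrier in electronic energy at B3LYP-D3(BJ)/def2-SVP in the gas phase is 8.6 kcal/mol higher than counted from the separated molecules. One caution: in a basis of this size each partner borrows the other's basis functions once the two are close, which lowers the complex and the transition state by a few kcal/mol against the separated molecules (basis-set superposition).

The level of theory is the next variable, with the structures kept fixed. Side by side, on the geometries optimised at B3LYP-D3(BJ)/def2-SVP, the saddle point's and those of the minima on both sides, the barrier in electronic energy above the separated molecules in the gas phase comes to -0.6 kcal/mol at B3LYP-D3(BJ)/def2-SVP, 8.0 kcal/mol at B3LYP/6-31G(d), 1.5 kcal/mol at M06-2X/6-31G(d), 6.3 kcal/mol at M06-2X/def2-TZVP and 5.8 kcal/mol at ωB97M-V/def2-TZVP.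

Each of three levels can be set against the geometry's own. For the first of them, in electronic energy in the gas phase, the change from B3LYP-D3(BJ)/def2-SVP to B3LYP/6-31G(d)//B3LYP-D3(BJ)/def2-SVP raises the barrier, counted from the separated molecules, by 8.6 kcal/mol. Next, in electronic energy in the gas phase, the change from B3LYP-D3(BJ)/def2-SVP to M06-2X/6-31G(d)//B3LYP-D3(BJ)/def2-SVP raises the barrier, counted from the separated molecules, by 2.1 kcal/mol. Finally, in electronic energy in the gas phase, the change from B3LYP-D3(BJ)/def2-SVP to M06-2X/def2-TZVP//B3LYP-D3(BJ)/def2-SVP raises the barrier, counted from the separated molecules, by 6.9 kcal/mol.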